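Let us start with what is drawn on the board. Here is the step: `CS[C:1](=[S:2])[O:6][c:4]1cccc(-c2cccnc2)c1>>CS[C:1]([S:2][c:4]1cccc(-c2cccnc2)c1)=[O:6]`. On the left, C1 carries a methylthio group, S2 on a double bond, and O6. That oxygen ties C1 to C4, a carbon of a benzene ring, and the same ring bears a pyridine ring at the position meta to C4. On the right, S2 sits on C4, and O6 stands on C1 as a doubly bonded oxygen. So C4-S2 forms and C4-O6 breaks. O6-C1 rises to a double bond, and C1-S2 drops to a single bond.

The step drawn here, read from left to right, is a 1,3 shift of an aryl group from oxygen to sulfur in O-aryl thiono compounds.

How high is the saddle point between these two structures? And when we say "the barrier", which number do we mean? One saddle point carries several numbers, all correct, and we take them in turn.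

We fix our convention here: unless something else is named, barriers are counted from the reactant at its lowest located minimum and given in electronic energy, in the gas phase, at ωB97M-V/def2-TZVP//B3LYP-D3(BJ)/def2-SVP. On that footing, the step has a 41.7 kcal/mol barrier at ωB97M-V/def2-TZVP//B3LYP-D3(BJ)/def2-SVP in the gas phase, in electronic energy, above the reactant at its lowest located minimum.

Now we go through the kinds of energy. Zero-point energy comes in with a 39.9 kcal/mol barrier at ωB97M-V/def2-TZVP//B3LYP-D3(BJ)/def2-SVP in the gas phase, in electronic energy with zero-point energy, above the reactant at its lowest located minimum. For enthalpy, the calculation has a 39.9 kcal/mol barrier at ωB97M-V/def2-TZVP//B3LYP-D3(BJ)/def2-SVP in the gas phase, in enthalpy, above the reactant at its lowest located minimum. Next on the board stands a 40.5 kcal/mol barrier at ωB97M-V/def2-TZVP//B3LYP-D3(BJ)/def2-SVP in the gas phase, in free energy (harmonic, 1 atm), above the reactant at its lowest located minimum.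

What about the soft vibrations? The treatment of low modes after Grimme gives each vibration an entropy between that of a harmonic oscillator and that of a free rotor, closer to the rotor the softer the vibration, while zero-point energy and enthalpy stay harmonic. With that treatment, the saddle point carries a 40.1 kcal/mol barrier at ωB97M-V/def2-TZVP//B3LYP-D3(BJ)/def2-SVP in the gas phase, in free energy (low modes after Grimme, 1 atm), above the reactant at its lowest located minimum.

The standard state is what remains. The harmonic treatment now comes to a 40.5 kcal/mol barrier at ωB97M-V/def2-TZVP//B3LYP-D3(BJ)/def2-SVP in the gas phase, in free energy (harmonic, 1 M), above the reactant at its lowest located minimum. For the low modes, we write down a 40.1 kcal/mol barrier at ωB97M-V/def2-TZVP//B3LYP-D3(BJ)/def2-SVP in the gas phase, in free energy (low modes after Grimme, 1 M), above the reactant at its lowest located minimum.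

From where do we count all this? One molecule is drawn on the left. The reactant end of the path has a minimum of its own, and that gives us a second starting point. Here the calculation has a 41.5 kcal/mol barrier at ωB97M-V/def2-TZVP//B3LYP-D3(BJ)/def2-SVP in the gas phase, in electronic energy, above the minimum at the reactant end of the path.

Where does the step lead? The step shows a -14.0 kcal/mol reaction energy at B3LYP-D3(BJ)/def2-SVP in the gas phase, in electronic energy, between the minima at the two ends of the path. It also shows a -15.3 kcal/mol reaction energy at ωB97M-V/def2-TZVP//B3LYP-D3(BJ)/def2-SVP in the gas phase, in electronic energy, between the minima at the two ends of the path.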